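How close does a forecast made from the bare structures come to the calculation on this step?

The forecaster reasoned from the structures, the bonds that change, the level and the medium; it reasoned with no number of the calculation in sight. Let us read those structures together before going any further. Here is the step as drawn: `CO[B:4](OC)[C@H:1]1[CH:5]=[CH:9][CH:6]=[C:2]1Cl>>CO[B:4](OC)[C@@:2]1(Cl)[CH:1]=[CH:5][CH:9]=[CH:6]1`.

Take the left side. Boron, labelled B4, carries two methoxy groups and is bonded to C1, a ring carbon that also bears a hydrogen. The ring has five carbons, running C1, C5, C9, C6, C2 and closing back to C1. The drawing puts double bonds at C9-C5 and C2-C6, and the chlorine stands on C2, the neighbour of C1. Now the right side. B4 is bonded to C2, which holds both boron and chlorine, while C1 keeps its hydrogen. The double bonds are now drawn at C1-C5 and C6-C9. So the B4-C2 bond forms and the B4-C1 bond breaks. In the ring, C1-C5 and C6-C9 rise to double bonds, and C2-C6 and C9-C5 drop to single bonds.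

As drawn, from left to right, this step is a [1,5]-sigmatropic shift of a boryl group around a cyclopentadiene ring.

Now follow the forecaster's thinking. The forecaster pictured a bridged transition state with boron above the two neighbouring ring carbons and partly bound to both. It reasoned that the empty p orbital on boron would take electron density from the ring during release of the old bond. It argued that the two methoxy groups would donate into that orbital and make boron a poorer acceptor. The forecaster reasoned that this should push the barrier above that of a bare borane. The forecaster judged that the chlorine on C2 would change little. The forecaster concluded with one value for the free-energy barrier. It reasoned that the forming and breaking bonds were of the same type, so the transition state should be nearly symmetric. The forecaster expected both boron-carbon distances to be stretched at that point, with B4-C1 the longer of the two. The forecaster concluded that the transition state would be central.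

Let us go through the calculation one question at a time, beginning with the bond that is lost. The optimised path opens with B4-C1 at 1.61 Å at the reactant end of the path. The saddle point then has B4-C1 at 1.85 Å at the transition state. The forecast of 2.00 Å for B4-C1 turned out 0.15 Å too long, which counts as a hit.

Next comes the new bond, which closes the path as B4-C2 at 1.61 Å at the product end of the path. The saddle point has B4-C2 at 1.84 Å at the transition state. The forecast of 1.95 Å for B4-C2 turned out 0.11 Å too long, which counts as a hit.

Lengths are one measure of a bond, and bond orders are another. By bond order is meant the Wiberg bond order in the IAO basis, by charge the IAO charge, at B3LYP-D3(BJ)/def2-SVP. For the two bonds to boron, the saddle point has a bond order of 0.47 for B4-C2 at the transition state beside a bond order of 0.46 for B4-C1. Of the ring bonds drawn as becoming double, it has a bond order of 1.33 for C1-C5 and a bond order of 1.47 for C6-C9. Those drawn as becoming single carry a bond order of 1.28 for C2-C6 and a bond order of 1.42 for C9-C5.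

How far has each bond to boron travelled by that point? B4-C2 has made 52% of its change in bond order, and B4-C1 has made 48% of its change in bond order. On average the two forming and breaking bonds stand at 50% of their change in bond order, with a synchronicity of 0.96 at the transition state. On the look of the saddle point, the blind forecast that the transition state would be central holds: the transition state is central. B4-C2 and B4-C1 are about equally far along at the transition state, and the path has a single stage.

That leaves the energy, so we need to fix what we are counting. Here the level is ωB97M-V/def2-TZVP//B3LYP-D3(BJ)/def2-SVP in the gas phase, energies are told in free energy (low modes after Grimme, 1 atm) and a barrier is measured from the reactant at its lowest located minimum, save where something else is named. The step as drawn carries a reaction energy that comes to 4.8 kcal/mol in free energy (low modes after Grimme, 1 atm) between the reactant and the product, each at its lowest located minimum at ωB97M-V/def2-TZVP//B3LYP-D3(BJ)/def2-SVP in the gas phase.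

Does a surrounding medium change the height of the climb? Going from the gas phase to the SMD (solvation model based on density) continuum model of acetonitrile at B3LYP-D3(BJ)/def2-SVP, in electronic energy, moves the barrier, counted from the reactant at its lowest located minimum, by 0.2 kcal/mol: the two values count as about the same. The other medium tells its own figure: going from the gas phase to the SMD (solvation model based on density) continuum model of toluene at B3LYP-D3(BJ)/def2-SVP, in electronic energy, moves the barrier, counted from the reactant at its lowest located minimum, by 0.1 kcal/mol: the two values count as about the same.

Now the barrier itself, taken level by level. The barrier in free energy (low modes after Grimme, 1 atm) above the reactant at its lowest located minimum in the gas phase, always with the saddle point and the minima on both sides as optimised at B3LYP-D3(BJ)/def2-SVP, comes to 19.7 kcal/mol at B3LYP-D3(BJ)/def2-SVP, 18.5 kcal/mol at M06-2X/def2-TZVP, 16.9 kcal/mol at PBE0-D3(BJ)/def2-SVP, 18.1 kcal/mol at PBE0-D3(BJ)/def2-TZVP and 19.7 kcal/mol at ωB97M-V/def2-TZVP. The blind forecast of 19.5 kcal/mol for the barrier in free energy (low modes after Grimme, 1 atm) above the reactant at its lowest located minimum at ωB97M-V/def2-TZVP//B3LYP-D3(BJ)/def2-SVP in the gas phase turned out 0.2 kcal/mol too low, which counts as a hit.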